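Question: how high is the barrier when the thiolate `C[S-:5]` displaces bromide from `CC(=O)[CH2:7][Br:2]`, and from where is that barrier counted?

Read the structures as drawn. The reacting carbon C7 is a methylene group that carries the bromine Br2 and stands next to a ketone carbonyl, whose other side bears a methyl group. The sulfur S5 has a formal negative charge and one methyl group. In the step `C[S-:5].CC(=O)[CH2:7][Br:2]>>CC(=O)[CH2:7][S:5]C.[Br-:2]` the S5-C7 bond forms and the C7-Br2 bond breaks, which gives the thioether `CSCC(C)=O` and `[Br-]`.

The forecaster reasoned that the neighbouring carbonyl would spread the charge that gathers at the reacting carbon and would pull electron density away from it. It reasoned that a polarisable sulfur anion should suit a carbon bearing bromine, and that the methyl group on sulfur should hardly stand in the way. The forecaster assumed that the partners are well solvated apart, so that no marked well of a complex would come before the climb. For the reaction energy it argued that a carbon-sulfur bond should outweigh the carbon-bromine bond it replaces, and that bromide should carry the charge more comfortably than sulfur.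

Now the energies need a convention: unless something else is named, an energy here is an electronic energy at ωB97M-V/def2-TZVP on geometries from B3LYP-D3(BJ)/ma-def2-SVP (with p functions on hydrogen) in a conductor-like polarizable continuum model of acetonitrile, and a barrier is counted from the separated molecules; the geometries were optimised in that medium too. With the partners apart as the zero, the calculation finds a barrier of -1.4 kcal/mol in electronic energy above the separated molecules at ωB97M-V/def2-TZVP//B3LYP-D3(BJ)/ma-def2-SVP (with p functions on hydrogen) in a conductor-like polarizable continuum model of acetonitrile. On this barrier, the blind forecast of 11.0 kcal/mol for the barrier in electronic energy above the separated molecules at ωB97M-V/def2-TZVP//B3LYP-D3(BJ)/ma-def2-SVP (with p functions on hydrogen) in a conductor-like polarizable continuum model of acetonitrile was 12.4 kcal/mol too high. The two sides of the step are separated by a -43.8 kcal/mol reaction energy in electronic energy between the separate, relaxed molecules of the two sides at ωB97M-V/def2-TZVP//B3LYP-D3(BJ)/ma-def2-SVP (with p functions on hydrogen) in a conductor-like polarizable continuum model of acetonitrile. The blind forecast of -21.0 kcal/mol for the reaction energy in electronic energy between the separate, relaxed molecules of the two sides at ωB97M-V/def2-TZVP//B3LYP-D3(BJ)/ma-def2-SVP (with p functions on hydrogen) in a conductor-like polarizable continuum model of acetonitrile was 22.8 kcal/mol too high.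

Now the starting point of the count is changed. The same saddle point then stands as a barrier of 1.7 kcal/mol in electronic energy above the complex of the two partners at ωB97M-V/def2-TZVP//B3LYP-D3(BJ)/ma-def2-SVP (with p functions on hydrogen) in a conductor-like polarizable continuum model of acetonitrile. At the level of the geometries, counted from the complex of the two partners the barrier in electronic energy at B3LYP-D3(BJ)/ma-def2-SVP (with p functions on hydrogen) in a conductor-like polarizable continuum model of acetonitrile is 5.8 kcal/mol higher than counted from the separated molecules. At this level, and less so at the higher one, the complex lies in a deeper well below the separated molecules than the forecaster assumed. One caution: in a basis of this size each partner borrows the other's basis functions once the two are close, which lowers the complex and the transition state by a few kcal/mol against the separated molecules (basis-set superposition).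

Next the level is varied while the structures stay fixed: on the geometries optimised at B3LYP-D3(BJ)/ma-def2-SVP (with p functions on hydrogen), the saddle point's and those of the minima on both sides, the barrier in electronic energy above the separated molecules in a conductor-like polarizable continuum model of acetonitrile comes to -5.6 kcal/mol at B3LYP-D3(BJ)/ma-def2-SVP (with p functions on hydrogen), -7.4 kcal/mol at B3LYP-D3(BJ)/def2-TZVP, -2.5 kcal/mol at M06-2X/def2-TZVP, 0.8 kcal/mol at ωB97X-D/def2-TZVP and -1.4 kcal/mol at ωB97M-V/def2-TZVP.

Last comes the medium. For the medium of the geometries, going from the gas phase to a conductor-like polarizable continuum model of acetonitrile at B3LYP-D3(BJ)/ma-def2-SVP (with p functions on hydrogen), both on the geometries optimised in a conductor-like polarizable continuum model of acetonitrile, in electronic energy, raises the barrier, counted from the separated molecules, by 23.0 kcal/mol. For the two other continua, going from the gas phase to a conductor-like polarizable continuum model of dichloromethane at B3LYP-D3(BJ)/ma-def2-SVP (with p functions on hydrogen), both on the geometries optimised in a conductor-like polarizable continuum model of acetonitrile, in electronic energy, raises the barrier, counted from the separated molecules, by 20.8 kcal/mol, and going from the gas phase to a conductor-like polarizable continuum model of water at B3LYP-D3(BJ)/ma-def2-SVP (with p functions on hydrogen), both on the geometries optimised in a conductor-like polarizable continuum model of acetonitrile, in electronic energy, raises the barrier, counted from the separated molecules, by 23.4 kcal/mol.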